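`CC[C:4](C(=O)OC)=[N+:5]=[N-:7].FC(F)[C:3]#[CH:9]>>CC[C@:4]1(C(=O)OC)[N:5]=[N:7][C:3](C(F)F)=[CH:9]1`

`COC(=O)[C:4](S(C)(=O)=O)=[N+:5]=[N-:7].FC(F)[C:3]#[CH:9]>>COC(=O)[C@:4]1(S(C)(=O)=O)[N:5]=[N:7][C:3](C(F)F)=[CH:9]1`

The pair shown is made of two reactions of a single class: each time, from left to right as drawn, a 1,3-dipolar cycloaddition of a diazo compound to an alkyne.

The one change between the two reactions is a single group on the diazo compound: an ethyl group in the ethyl member, a methylsulfonyl group in the methylsulfonyl member. The left-hand side of each reaction holds two separate molecules. The diazo compound has a chain of three atoms, C4, N5 and N7, joined by double bonds as drawn, with a positive formal charge on N5 and a negative one on N7. C4 also bears a methyl ester group beside the changed group. The alkyne, the same molecule in both members, has a triple bond between C3 and C9, with a difluoromethyl group on C3 and a hydrogen on C9.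

The right-hand side of each reaction holds one molecule, a five-membered ring made of C4, N5, N7, C3 and C9, and the formal charges are gone. The ring has two bonds that the left-hand side lacks: C4-C9 and N7-C3. C4-N5 drops to a single bond, and C9-C3 drops to a double bond. None of the bonds between these five atoms is lost outright. On both sides, the changed group stands directly on C4, an atom whose bonds change. In the product, C4 is the ring carbon between N5 and C9.

Reactants and products keep the structures optimised at B3LYP-D3(BJ)/def2-SVP, at whichever level their energy is computed; the four reaction energies are electronic energies, computed for the gas phase; both reaction energies are defined alike: the difference between the separate, relaxed molecules of the two sides, with the left-hand side subtracted; a difference of 1.0 kcal/mol or less is too close to call; above that, the lower reaction energy is the more negative or less positive one.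

The ethyl member's reaction energy at B3LYP-D3(BJ)/def2-SVP amounts to -49.1 kcal/mol, the methylsulfonyl member's to -53.4 kcal/mol: the methylsulfonyl member is lower in reaction energy by 4.3 kcal/mol.

Taken at ωB97M-V/def2-TZVP, the reaction energy is -52.0 kcal/mol in the ethyl member's case and -50.3 kcal/mol in the methylsulfonyl member's; the difference comes to 1.7 kcal/mol, and the lower value belongs to the ethyl member.

Subtracting the ethyl member's reaction energy from the methylsulfonyl member's gives the energy of a formal exchange: the methylsulfonyl member's reaction forwards, the ethyl member's backwards.

Putting ωB97M-V/def2-TZVP in place of B3LYP-D3(BJ)/def2-SVP shifts the ethyl member's reaction energy by -2.9 kcal/mol and the methylsulfonyl member's by +3.1 kcal/mol; that takes the difference from -4.3 kcal/mol to +1.7 kcal/mol: a change of 6.0 kcal/mol.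

For this class the count runs over 566 pairs, which draw on 491 reactions: a pair's difference changes by a median of 0.5 kcal/mol, against 2.5 kcal/mol for a reaction energy alone, both as sizes; in eight pairs out of ten the change is 1.4 kcal/mol or less; a lower member is named at B3LYP-D3(BJ)/def2-SVP in 448 pairs; at ωB97M-V/def2-TZVP that member stays lower in 405, gives way in 11, and the call is too close in 32; this pair is one of the pairs counted for the class.

If a pair is a new one of this class, the difference at B3LYP-D3(BJ)/def2-SVP is kept as the estimate at ωB97M-V/def2-TZVP, with 1.4 kcal/mol either way covering eight cases out of ten; in 405 of the 448 ranked pairs the lower member stays the same; for a single reaction energy the median shift is 2.5 kcal/mol: at least twice a difference's 0.5 kcal/mol; what is measured is the change of level, not the error of either level.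

Held against that rule, this pair's difference changes by 6.0 kcal/mol, outside the rule's 1.4 kcal/mol; the ranking is reversed: the methylsulfonyl member lies lower at B3LYP-D3(BJ)/def2-SVP, the ethyl member at ωB97M-V/def2-TZVP.

How often such an estimate holds was counted on some computed cases of the class; for further cases it may hold less often.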